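The forecaster's first thought on seeing these structures was that the exchange should be costly. Here they are; read along with me: `FC(F)[CH2:7][OH:6].N#Cc1cccc([CH:5]=[O:4])c1>>FC(F)[CH:7]=[O:6].N#Cc1cccc([CH2:5][OH:4])c1`. As drawn, from left to right, this step is an uncatalysed transfer of two hydrogens from an alcohol to a carbonyl group. Partner A is `[OH:6][CH2:7]C(F)F`, which bears O6, C7, H7 and H6, and partner B is `N#Cc1cccc([CH:5]=[O:4])c1`, which bears O4 and C5.

What can you read off by eye? C7 carries O6, H7 and the carbon with the two fluorines, and O6 carries H6. C5 is the carbonyl carbon, joined to the ring that bears the cyano group, and O4 is its oxygen. As drawn, H7 goes from C7 to C5, and H6 goes from O6 to O4. H7-C5 and H6-O4 form; H7-C7 and O6-H6 break. C7-O6 rises to a double bond, and C5-O4 drops to a single bond.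

What did the forecaster make of that? It reasoned that the transition state alone would have to polarise the carbonyl group and activate the alcohol. The forecaster expected the cyano group to make C5 a better hydride acceptor. It expected the two fluorines to tolerate positive character at C7 poorly. The forecaster judged that this penalty would outweigh the help at C5. It concluded that the transfer would be uphill in free energy, and it inferred that an uphill transfer would have a late transition state. The forecaster reasoned that bringing two molecules together would add a further cost to the barrier. And how would the new bonds look? The forecaster expected the proton transfer between the oxygens to run ahead of the hydride transfer, so H6-O4 should be close to formed and H7-C5 should be a little longer.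

Now turn to the calculation. The saddle point has a single imaginary frequency of 1351i cm-1, and the path has a single stage. Take the forming bond to carbon to begin with: the optimised structure has an H7-C5 distance of 1.36 Å at the transition state. The forecast of 1.32 Å for H7-C5 came out 0.04 Å too short, which counts as a hit. What about the bond forming to oxygen? In the same structure you find an H6-O4 distance of 1.13 Å. The forecast of 1.12 Å for H6-O4 came out 0.01 Å too short, which counts as a hit.

Where do the two breaking bonds start from? You begin with an H7-C7 distance of 1.11 Å at the reactant end of the path and an O6-H6 distance of 0.97 Å. Then you reach an H7-C7 distance of 1.33 Å at the transition state and an O6-H6 distance of 1.27 Å.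

You also want a scale for the bonds, and here bond orders are Wiberg bond orders in the IAO basis and charges are IAO charges, at B3LYP-D3(BJ)/def2-SVP. Look at the forming pair and the breaking pair in turn. The bond order of H7-C5 at the transition state, 0.45, is smaller than that of H6-O4, 0.51, and the bond order of H7-C7 at the transition state, 0.46, is larger than that of O6-H6, 0.36. The two carbon-oxygen bonds stand at a bond order of 1.36 for C7-O6 at the transition state and a bond order of 1.27 for C5-O4.

How far has each bond come on its way from one end to the other? For the hydrogen moving between the carbons, H7-C5 stands at 48% of its change in bond order, and H7-C7 stands at 50% of its change in bond order. H7-C7 and H7-C5 are about equally far along at the transition state. For the hydrogen moving between the oxygens, H6-O4 stands at 59% of its change in bond order at the transition state, and O6-H6 stands at 59% of its change in bond order. H6-O4 and O6-H6 are about equally far along at the transition state. Along the path H6-O4 and H7-C5 change together. On average the four forming and breaking bonds stand at 54% of their change in bond order at the transition state. And the look of the transition state as a whole? The blind forecast that the transition state would be late does not hold: the transition state is central.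

Which way does charge travel between the partners? Partner A has given up 0.18 e of charge at the transition state, and partner B has taken up 0.18 e of charge at the transition state. Now set the frontier orbitals of the two partners side by side. The gap from the HOMO of partner B to the LUMO of partner A at B3LYP-D3(BJ)/def2-SVP, 8.5 eV, is larger than the gap from the HOMO of partner A to the LUMO of partner B at B3LYP-D3(BJ)/def2-SVP, 5.4 eV.

What does it all cost? Here is the convention for the energies from now on: unless something else is named, an energy here is a free energy (harmonic, 1 M) at B3LYP-D3(BJ)/def2-TZVP on geometries from B3LYP-D3(BJ)/def2-SVP in the gas phase and a barrier is counted from the separated molecules. Think of the climb as bending each partner and then letting the two interact. The electronic distortion energy of partner B at B3LYP-D3(BJ)/def2-SVP in the gas phase, 14.6 kcal/mol, is smaller than that of partner A, 60.0 kcal/mol. The 60.0 kcal/mol of electronic energy to distort partner A, the 14.6 kcal/mol of electronic energy to distort partner B and the electronic interaction energy of -49.0 kcal/mol between them add up to the barrier of 25.6 kcal/mol in electronic energy above the separated molecules at B3LYP-D3(BJ)/def2-SVP in the gas phase.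

How do the two sides of the reaction compare? The calculation gives a reaction energy of 9.7 kcal/mol at B3LYP-D3(BJ)/def2-TZVP//B3LYP-D3(BJ)/def2-SVP in the gas phase, in free energy (harmonic, 1 M), between the separate, relaxed molecules of the two sides.

What happens when you surround the molecules with a continuum? Going from the gas phase to the SMD (solvation model based on density) continuum model of toluene at B3LYP-D3(BJ)/def2-SVP, in electronic energy, moves the barrier, counted from the separated molecules, by 0.6 kcal/mol: the two values count as about the same. Two further models of the surroundings come next. Going from the gas phase to a conductor-like polarizable continuum model of acetonitrile at B3LYP-D3(BJ)/def2-SVP, in electronic energy, raises the barrier, counted from the separated molecules, by 1.7 kcal/mol. Going from the gas phase to the SMD (solvation model based on density) continuum model of acetonitrile at B3LYP-D3(BJ)/def2-SVP, in electronic energy, moves the barrier, counted from the separated molecules, by 0.6 kcal/mol: the two values count as about the same.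

And the barrier in free energy, the one all of this has led to? The barrier in free energy (harmonic, 1 M) above the separated molecules in the gas phase, always with the saddle point and the minima on both sides as optimised at B3LYP-D3(BJ)/def2-SVP, comes to 31.9 kcal/mol at B3LYP-D3(BJ)/def2-SVP, 40.5 kcal/mol at M06-2X/6-311+G(d,p), 40.6 kcal/mol at ωB97M-V/def2-TZVP, 39.9 kcal/mol at ωB97X-D/6-311+G(d,p) and 36.6 kcal/mol at B3LYP-D3(BJ)/def2-TZVP. The blind forecast of 44.0 kcal/mol for the barrier in free energy (harmonic, 1 M) above the separated molecules at B3LYP-D3(BJ)/def2-TZVP//B3LYP-D3(BJ)/def2-SVP in the gas phase came out 7.4 kcal/mol too high.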